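`CC(C)/[CH:7]=[S+:8]/[O-:5].O=C[CH:4]=[CH2:6]`

C7-C6 and O5-C4 are the two bonds that have to be made in `CC(C)/[CH:7]=[S+:8]/[O-:5].O=C[CH:4]=[CH2:6]>>CC(C)[C@H:7]1[S:8][O:5][C@H:4](C=O)[CH2:6]1`. And which bonds have to be broken? None outright: the other changes are changes of bond order.

What do you see on the left? `CC(C)/[CH:7]=[S+:8]/[O-:5]` carries an isopropyl group on C7, and C7 is double-bonded to S8. S8 bears a formal plus charge, and O5, single-bonded to S8, bears a formal minus charge. So you have three atoms in a row, C7, S8 and O5, with the charges drawn on S8 and O5.

Now the partner. `[CH2:6]=[CH:4]C=O` is a chain of three carbons capped by an oxygen: C6 is a terminal methylene, double-bonded to C4, and C4 bears the formyl group.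

Which ends meet? C7 goes to the methylene end, C6, and O5 goes to C4, the carbon that bears the formyl group. So the two ends of the row C7, S8, O5 close onto the two ends of the double bond between C6 and C4.

What becomes of the two double bonds you started with? C7-S8 drops to a single bond, and C6-C4 drops to a single bond. The formal charges on S8 and O5 are gone in the drawn product, `CC(C)[C@@H:7]1[CH2:6][C@@H:4](C=O)[O:5][S:8]1`, and S8-O5 is drawn as a single bond on both sides. The formyl group stays on C4 and the isopropyl group stays on C7.

Count the ring in the drawn product: C7, S8, O5, C4 and C6, five atoms, with S8 and O5 as neighbours. C4 and C7 are stereocentres, each with one hydrogen.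

And the saddle point between these structures? There the reacting atoms form a ring of five atoms, and the shape is exo, with the formyl group's C=O s-cis to the reacting C6-C4 double bond.

No structure was relaxed in a solvent: each number there rests on single points at the gas-phase geometries and is set against the gas phase; energies are electronic, at B3LYP-D3(BJ)/def2-SVP, the barrier counted from the complex of the two partners; 0.5 kcal/mol or less counts as about the same. The calculation gives the exo saddle point a barrier of 12.5 kcal/mol in the gas phase. With the conductor-like model, acetonitrile lowers the barrier by 0.3 kcal/mol; toluene lowers it by 0.2 kcal/mol: both count as about the same as in the gas phase. With SMD, acetonitrile lowers the barrier by 0.8 kcal/mol; toluene lowers it by 0.4 kcal/mol: the second counts as about the same as in the gas phase. The conductor-like model and SMD lie within 0.5 kcal/mol of each other in the barrier, for each solvent. The charges are IAO charges. The labelled atoms are C7, S8 and O5 of `CC(C)/[CH:7]=[S+:8]/[O-:5]` and C4 and C6 of `[CH2:6]=[CH:4]C=O`: at them C7-C6 and O5-C4 form, C7-S8 and C6-C4 drop to a single bond, and S8-O5 is drawn single on both sides. At the transition state the labelled atoms bear 0.39 e less charge, signs aside, than at the reactant end of the path. Take 100 steps computed alike whose labelled atoms bear over 0.10 e less charge, signs aside, at the transition state: acetonitrile in the conductor-like model lowers the barrier in 31 of them, leaves it about the same in 36 and raises it in 33; this step is among the 36 with about the same barrier; in SMD acetonitrile lowers this step's barrier. A basis as small as def2-SVP describes oxidised sulfur poorly. On the same geometries the more reliable ωB97M-V/def2-TZVP gives this step a gas-phase barrier of 20.8 kcal/mol.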